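`C=C/[CH:4]=[CH:6]\[CH:5]=[CH:1]/[CH2:8]C(F)(F)F>>C=C[CH2:4]/[CH:6]=[CH:5]\[CH:1]=[CH:8]\C(F)(F)F`

`C=C/[CH:4]=[CH:6]\[CH:5]=[CH:1]/[CH2:8]OC(F)(F)F>>C=C[CH2:4]/[CH:6]=[CH:5]\[CH:1]=[CH:8]\OC(F)(F)F`

The two reactions drawn here belong to one class: read from left to right, each is a [1,5]-sigmatropic hydrogen shift.

The same open chain of seven carbon atoms runs through both the trifluoromethyl member and the trifluoromethoxy member. A terminal vinyl group is joined to C4, and the double bonds C6-C4 and C1-C5 continue the conjugated triene. C1 is bonded to the saturated carbon C8, which carries two hydrogens, H8 among them, and the varied group. In both reactions H8-C8 breaks and H8-C4 forms. C6-C4 drops to a single bond, and C1-C5 drops to a single bond. C5-C6 rises to a double bond, and C8-C1 rises to a double bond. The terminal vinyl group keeps its double bond. The one group that differs stands on C8, the atom whose bond to H8 breaks. The trifluoromethyl member has a trifluoromethyl group there, attached through its carbon, and the trifluoromethoxy member has a trifluoromethoxy group, attached through its oxygen. In each product C4 is a saturated carbon with two hydrogens, lying between the vinyl group and C6. C5-C6 and C8-C1 make up a conjugated diene, and C8 is a doubly bonded carbon that bears the group of its member.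

The numbers compared are electronic energies at B3LYP-D3(BJ)/def2-SVP; which barrier is the lower is said only for gaps over 1.0 kcal/mol; one set of geometries, from the gas phase, serves both media; the zero of both barriers is the reactant at its lowest located minimum.

In the gas phase the barrier is 40.3 kcal/mol for the trifluoromethyl member and 36.7 kcal/mol for the trifluoromethoxy member; between the two lies a gap of 3.6 kcal/mol, the trifluoromethoxy member being the lower.

The trifluoromethyl member's barrier stands at 41.5 kcal/mol and the trifluoromethoxy member's at 38.4 kcal/mol in a conductor-like polarizable continuum model of acetonitrile: the two lie 3.1 kcal/mol apart, and the trifluoromethoxy member has the lower barrier.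

Going from the gas phase to the conductor-like model of acetonitrile, the barrier of the trifluoromethyl member moves by +1.2 kcal/mol, that of the trifluoromethoxy member by +1.7 kcal/mol; taken as the trifluoromethoxy member's barrier less the trifluoromethyl member's, the gap is -3.6 kcal/mol in the gas phase and -3.1 kcal/mol in the conductor-like model of acetonitrile, a move of 0.5 kcal/mol.

Among 146 counted pairs that 105 reactions of the class form, the same change of medium moves a barrier by 0.4 kcal/mol in the median and a pair's gap by 0.2 kcal/mol, sizes without sign; eight of ten gaps move by 0.6 kcal/mol or less; 58 of the pairs have a gap that is called in the gas phase: in the conductor-like model of acetonitrile the order is kept in 53 of these, turned round in none and too close to call in 5; this pair is among those counted.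

Should a further pair of this class come up, the gap in the gas phase carries over to the conductor-like model of acetonitrile as it is, within 0.6 kcal/mol in eight cases of ten; against a gap's 0.2 kcal/mol, a barrier's own median move is 0.4 kcal/mol: twice as much or more; none of these numbers says how accurate the continuum model is.

This pair's gap moves by 0.5 kcal/mol, within the allowance of 0.6 kcal/mol; the order of the two holds, with the trifluoromethoxy member the lower in the gas phase as in the conductor-like model of acetonitrile.

How often such an estimate holds was counted on some computed cases of the class; for further cases it may hold less often.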